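`C[C:3](C)=[N+:9]=[N-:5].C[C:4]([N+](=O)[O-])=[CH2:2]>>C[C:3]1(C)[N:9]=[N:5][CH2:2][C@@:4]1(C)[N+](=O)[O-]`

`C[C:3](C)=[N+:9]=[N-:5].C[C:4](C)=[CH2:2]>>C[C:3]1(C)[N:9]=[N:5][CH2:2][C:4]1(C)C`

As drawn, from left to right, either reaction is a 1,3-dipolar cycloaddition of a diazo compound to an alkene.

Both reactions use the same diazo compound, and the reacting atoms carry the same labels in each. C3 bears two methyl groups and is double-bonded to N9, and N9 is joined to the end nitrogen N5. The alkene partner in each case has a bare methylene carbon, C2, double-bonded to C4, and C4 bears one methyl group of its own. Two new bonds form in each reaction: C3-C4 joins the diazo carbon to the substituted alkene carbon, and N5-C2 joins the end nitrogen to the methylene carbon. C3-N9 drops to a single bond, and C4-C2 drops to a single bond. The one change is the second group on C4: the nitro member has a nitro group there, bound through its nitrogen, and the methyl member has a methyl group there. In both, the group sits directly on C4, an atom of the new bond C3-C4. Each product is a five-membered ring running C3, N9, N5, C2, C4, with nitrogen double-bonded to nitrogen and two methyl groups on C3. In the nitro member's product C4 carries a methyl and a nitro group; in the methyl member's product it carries two methyl groups.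

Either member's barrier starts from the separated molecules; a gap is called only where it is larger than 1.0 kcal/mol; all barriers here are electronic energies from one level, B3LYP-D3(BJ)/def2-SVP; no structure is optimised anew in the solvent model: the geometries are the gas-phase ones.

The barriers in the gas phase are 2.5 kcal/mol for the nitro member and 14.4 kcal/mol for the methyl member: the nitro member has the lower one, by 11.9 kcal/mol.

The nitro member comes to a barrier of 2.6 kcal/mol in a conductor-like polarizable continuum model of toluene, the methyl member to one of 15.0 kcal/mol: the two lie 12.4 kcal/mol apart, and the nitro member has the lower barrier.

Between the gas phase and the conductor-like model of toluene the two barriers move by +0.1 kcal/mol (the nitro member) and +0.6 kcal/mol (the methyl member): the gap (the methyl member's barrier less the nitro member's) goes from +11.9 kcal/mol to +12.4 kcal/mol and so moves by 0.5 kcal/mol.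

Over 121 counted pairs, made of 138 reactions of this class, a barrier's move has a median size of 0.5 kcal/mol, a gap's move one of 0.3 kcal/mol, and eight of ten gaps move by no more than 0.6 kcal/mol; of the 101 pairs whose gap is called in the gas phase, the order is kept in the conductor-like model of toluene by 100, turned round by none and too close to call for 1; this pair is among those counted.

If a further pair of this class is in question, take the gap in the gas phase as the estimate of the gap in the conductor-like model of toluene, usually to within 0.6 kcal/mol; a single barrier moves further, though by less than twice as much: 0.5 kcal/mol in the median against 0.3 kcal/mol; these numbers leave aside how near the continuum model comes to the truth.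

With 0.5 kcal/mol, the move of this pair's gap lies within the 0.6 kcal/mol that eight of ten keep; and the order stands: the lower barrier is the nitro member's in the gas phase and in the conductor-like model of toluene.

How often such an estimate holds was counted on some computed cases of the class; for further cases it may hold less often.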